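`Brc1ccc([C@@H:2]2[CH:6]=[CH:1][S:4]2)cc1`

Which bonds have to be made and broken between S4, C2, C6 and C1 in `Brc1ccc([C@@H:2]2[CH:6]=[CH:1][S:4]2)cc1>>Brc1ccc(/[CH:2]=[CH:6]/[CH:1]=[S:4])cc1`? The step drawn here, read from left to right, is a four-electron ring opening of a 2H-thiete. On the left you have a four-membered ring built from one sulfur atom and three carbon atoms. Read that ring by its labels: S4 is bonded to C2 and to C1, C1 is double-bonded to C6, and C6 is bonded to C2. What sits on those atoms? C2 carries a para-bromophenyl group and one hydrogen, and it is a stereocentre as drawn; C1 and C6 carry one hydrogen each; S4 carries nothing beyond its two ring bonds. And on the right? You have an open chain, a thioaldehyde: the para-bromophenyl group stands on C2, then come C6 and C1, and S4 sits at the end. Now take the bonds one at a time. S4-C2 breaks, and the right side has no bond between those two atoms. C6-C2 rises to a double bond, drawn trans, with the para-bromophenyl group and C1 on opposite sides; C2 is no longer a stereocentre. C1-C6 drops to a single bond. S4-C1 rises to a double bond. One set of geometries, optimised at B3LYP-D3(BJ)/def2-SVP, serves both levels; electronic energies in the gas phase are used throughout; a reaction energy is the difference between the reactant and the product, each at its lowest located minimum. From M06-2X/def2-TZVP to ωB97M-V/def2-TZVP this step's reaction energy goes from -8.8 kcal/mol to -6.7 kcal/mol, a shift of +2.1 kcal/mol. Among the 106 steps counted for this class, the median shift is +1.4 kcal/mol and eight of ten fall between +0.6 kcal/mol and +2.1 kcal/mol; this step is among those counted and lies at the upper end of that span. As to a further step of the class, the class's rule gives that step's reaction energy at ωB97M-V/def2-TZVP as the one at M06-2X/def2-TZVP plus 1.4 kcal/mol, allowing 0.8 kcal/mol (how far that span reaches from its median); that margin is on the change of level alone; a margin of more than half the median (0.8 kcal/mol on 1.4 kcal/mol) leaves the sign of the shift settled in eight cases of ten and its size open between +0.6 kcal/mol and +2.1 kcal/mol: what carries over is which way, not how far. Worked on this step, -8.8 kcal/mol plus 1.4 kcal/mol makes -7.4 kcal/mol; at ωB97M-V/def2-TZVP the calculation gives -6.7 kcal/mol, 0.7 kcal/mol away, inside the margin; if the 1.4 kcal/mol is left out, the gap comes to 2.1 kcal/mol.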